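Exam question: in the step `C[Si](C)(C)CCC[S@H+:4][SiH2-:5]>>C[Si](C)(C)CCC[S:4][SiH3:5]`, which bonds change between which atoms, and how high is the barrier?

The step drawn here, read from left to right, is a shift of a hydrogen from sulfur to silicon in the Lewis adduct of a silylene with a single thiol molecule, the second half of the insertion into the S-H bond, computed in the gas phase.

In the reactant `C[Si](C)(C)CCC[SH+:4][SiH2-:5]`, S4 carries three partners: H4, Si5 and a carbon chain of three methylene units. The other end of that chain bears a silicon with three methyl groups. Si5 carries two further hydrogens and a formal negative charge, and S4 carries a formal positive charge. The Si5-H4 bond forms and the S4-H4 bond breaks. In the product `C[Si](C)(C)CCC[S:4][SiH3:5]`, both formal charges are gone: S4 is a neutral sulfur with two partners, the chain and Si5, and Si5 carries three hydrogens, the former H4 among them.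

One level serves throughout, B3LYP-D3(BJ)/def2-SVP, and the energies are electronic; the geometries are those optimised in the gas phase, and a solvent model enters by single-point energies on them; barriers are heights above the reactant at its lowest located minimum. The barrier of this step is 16.2 kcal/mol in the gas phase, 18.7 kcal/mol in a conductor-like polarizable continuum model of toluene; the shift with the change of medium is +2.5 kcal/mol. Looking at all 141 counted steps of this class, eight of ten shifts lie from +1.5 kcal/mol to +2.4 kcal/mol, around a median of +2.0 kcal/mol; this step belongs to those counted and lies above that span. Turning to a further step of this class, to get the barrier in the conductor-like model of toluene, add 2.0 kcal/mol to the one in the gas phase, plus or minus 0.5 kcal/mol, the farthest that the span runs from its median; the margin tells how well the one medium's barrier can stand in for the other's, nothing on the continuum model's accuracy. Carried out on this step, the rule gives 16.2 kcal/mol plus 2.0 kcal/mol, that is 18.2 kcal/mol, and the calculation in the conductor-like model of toluene has 18.7 kcal/mol; the gap, 0.5 kcal/mol, lies inside the margin; with nothing added the gap would be 2.5 kcal/mol; a step past the span's end nearer the median may still be inside the margin, which goes by the longer side.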